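`c1coc([C:2]([CH:6]=[CH2:4])=[O:8])c1.C1[CH:3]=[CH:1]1`

On seeing the two structures, the forecaster thought of a cycloaddition in which a four-atom unit of one molecule meets a double bond of the other. The unit can be read off the drawing: O8 is doubly bonded to C2, C2 is joined to C6, and C6 is doubly bonded to the terminal C4. The other molecule is a three-membered ring that holds the double bond C3-C1. Partner A is `[CH2:4]=[CH:6][C:2](=[O:8])c1ccco1`, which bears C2, C4, C6 and O8, and partner B is `[CH:1]1=[CH:3]C1`, which bears C1 and C3. In the product C4-C3 is a new bond and O8-C1 is a new bond, C4-C6 and C2-O8 have become single bonds and C2-C6 a double bond, and a six-membered ring containing oxygen stands fused to a three-membered ring that now has only single bonds.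

What would somebody conclude from that alone? The forecaster reasoned that the four-atom unit is polarized, with C4 as its electron-poor end. It reasoned that the small ring's alkene would begin to bond through carbon to that end. The carbon-carbon contact was therefore expected to be the tighter of the two at the saddle point, and the carbon-oxygen contact was expected to be the longer one. The forecaster argued further that turning the small ring's double bond into a single bond should release much energy. From that it inferred that the saddle point would lie toward the reactant side, with long forming bonds. The barrier, in the forecaster's view, should be low for a cycloaddition of this type.

What has to be known before any of this can be weighed? To start with, the outline of the path: the path has a single stage, and the endo saddle point, where the reacting atoms form a ring of six atoms, has a single imaginary frequency of 406i cm-1. Which of the two contacts moves in that mode? The vibration tells it directly: of the stretching of the two forming bonds in the imaginary mode, C4-C3 makes up 73%.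

How far apart are the carbon atoms at that point? The optimised structure has C4-C3 measuring 2.14 Å at the transition state. The forecast of 2.15 Å for C4-C3 came out 0.01 Å too long, which counts as a hit. And how far is the oxygen from its carbon? The same structure shows O8-C1 measuring 2.25 Å. On the carbon-oxygen distance, the forecast of 2.45 Å for O8-C1 came out 0.20 Å too long.

A distance alone does not tell how much of a bond is there, and a second measure is needed. For what comes next, by bond order is meant the Wiberg bond order in the IAO basis, by charge the IAO charge, at B3LYP-D3(BJ)/def2-SVP. By that measure the bond order of C4-C3 at the transition state, 0.37, is larger than that of O8-C1, 0.22. Set against the product, C4-C3 has covered 36% of the way to its product bond order at the transition state, and O8-C1 has covered 22% of the way to its product bond order. What of the pair as a whole? The analysis says that the two forming bonds have made 29% of their change in bond order on average. Concerning the place of the saddle point along the path, the blind forecast that the transition state would be early holds: this is an early transition state.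

Which way does charge move between the two molecules? The frontier orbitals are the place to look, and the gap from the HOMO of partner B to the LUMO of partner A at B3LYP-D3(BJ)/def2-SVP, 4.8 eV, is smaller than the gap from the HOMO of partner A to the LUMO of partner B at B3LYP-D3(BJ)/def2-SVP, 6.9 eV. The charges at the saddle point can be asked as well: partner A has taken up 0.13 e of charge at the transition state.

Only now does the question of height come up, and it needs a convention. Here barriers are counted from the separated molecules; unless something else is named they are given in electronic energy, in the gas phase, at ωB97X-D/def2-TZVP//B3LYP-D3(BJ)/def2-SVP. What does each molecule pay to reach its shape at the saddle point, and what comes back? The decomposition states that the 9.5 kcal/mol of electronic energy to distort partner A, the 7.8 kcal/mol of electronic energy to distort partner B and the electronic interaction energy of -11.9 kcal/mol between them add up to the barrier of 5.4 kcal/mol in electronic energy above the separated molecules at B3LYP-D3(BJ)/def2-SVP in the gas phase. Does the surrounding medium matter for that number? One continuum model gives a reading: going from the gas phase to the SMD (solvation model based on density) continuum model of acetonitrile at B3LYP-D3(BJ)/def2-SVP, in electronic energy, raises the barrier, counted from the separated molecules, by 1.3 kcal/mol. How much energy is set free overall? Between the two ends of the reaction stands a reaction energy in electronic energy between the separate, relaxed molecules of the two sides at ωB97X-D/def2-TZVP//B3LYP-D3(BJ)/def2-SVP in the gas phase that comes to -54.3 kcal/mol.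

How much does the height depend on the method? Another functional on the same structures yields a barrier in electronic energy above the separated molecules at M06-2X/6-311+G(d,p)//B3LYP-D3(BJ)/def2-SVP in the gas phase that comes to 10.1 kcal/mol. The climb to the saddle point then comes out as a barrier in electronic energy above the separated molecules at ωB97X-D/def2-TZVP//B3LYP-D3(BJ)/def2-SVP in the gas phase that comes to 12.5 kcal/mol. The blind forecast of 13.0 kcal/mol for the barrier in electronic energy above the separated molecules at ωB97X-D/def2-TZVP//B3LYP-D3(BJ)/def2-SVP in the gas phase came out 0.5 kcal/mol too high, which counts as a hit.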